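`C[CH:2](C)[C:12](=O)CN.[O:5]=[NH:11]>>C[CH:2](C)[NH:11][O:5][C:12](=O)CN` is the first reaction of this discussion, and `C=C(NC)[C:3](O)=[O:10].[H][H]>>C=C(NC)[CH:3](O)[OH:10]` is the second reaction. Each drawing labels the heavy atoms that take part in the change, and each deserves a reading on its own terms before anything is placed beside it.

The first reaction starts from a ketone. Its carbonyl carbon, C12, bears an isopropyl group on one side and an aminomethyl group on the other, and C2 is the methine carbon through which the isopropyl group is attached to C12. The partner is a molecule of three atoms, with a double bond between N11 and O5 and one hydrogen on N11. The amino group at the end of the aminomethyl group stands apart from the named atoms and keeps all its bonds.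

Four bonds change in the drawing. C2-N11 forms, and C12-O5 forms; these are the two new bonds. C2-C12 breaks, which detaches the isopropyl group from the carbonyl carbon. N11-O5 drops to a single bond. The reacting atoms C2, C12, O5 and N11 form a ring of four atoms at the transition state, and all four are heavy atoms. The hydrogen on N11 stays on N11, and the hydrogen on C2 stays on C2. Seen from C12, the ketone carbon exchanges one carbon substituent for one oxygen substituent.

Reading along the product from the isopropyl group, C2 is bonded to N11, N11 to O5, and O5 to C12, and C12 still carries its carbonyl oxygen and its aminomethyl group. What is there at the end that was not there at the start is a nitrogen-oxygen single bond with the isopropyl group on its nitrogen and an acyl group on its oxygen. The ketone itself is gone, and an ester-like carbonyl group stands in its place.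

The level is ωB97M-V/def2-TZVP on geometries from B3LYP-D3(BJ)/def2-SVP in the gas phase throughout; each barrier is counted from the separated molecules. Zero-point and thermal terms come from a frequency calculation at B3LYP-D3(BJ)/def2-SVP, at 298.15 K. The barrier of the first reaction, kind by kind, in kcal/mol: 68.5 (electronic energy), 70.1 (with zero-point energy), 69.0 (enthalpy), 82.6 (free energy, harmonic, 1 atm), 80.3 (free energy, low modes after Grimme, 1 M).

The second reaction starts from a carboxylic acid. C3 is the carboxyl carbon and O10 its carbonyl oxygen, and C3 also bears a hydroxyl group. The carbon next to C3 carries a methylamino group and a methylene end, joined to it by a double bond. The partner is dihydrogen, whose two atoms are Ha and Hb.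

C3-Hb forms and O10-Ha forms, and each hydrogen of the partner thus goes to a different atom of the carboxyl group. Ha-Hb breaks. C3-O10 drops to a single bond. The reacting atoms C3, O10, Ha and Hb form a ring of four atoms at the transition state, and two of the four are hydrogens. In the product C3 bears two hydroxyl groups, the original one and the one made of O10 and Ha, along with Hb and the neighbouring carbon. What is new at the end is a carbon with two hydroxyl groups and one hydrogen, standing where the carboxyl group stood. The carbon-carbon double bond and the methylamino group appear in the product just as they appear in the acid.

The second reaction's barrier in kcal/mol: electronic energy 71.8; with zero-point energy 73.6; enthalpy 71.6; free energy (harmonic, 1 atm) 80.9; free energy (low modes after Grimme, 1 M) 78.9.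

Laid side by side, the drawings part at the atoms of the changing bonds: in the second reaction a hydrogen is among the atoms whose bonds form or break, in the first reaction none is; both start from two molecules and end as one; the two are paired because their electronic barriers lie within 5.0 kcal/mol, their heavy atoms within three, they share no molecule and are not of one class.

Each drawing has a ring of four reacting atoms at its transition state, and in each a single bond breaks while a double bond drops to a single bond. In the first reaction that double bond belongs to the partner, and the ketone's carbonyl group stays in the product in its new setting. In the second reaction that double bond is the carbonyl bond of the acid, and the partner supplies the single bond that breaks. The new bonds of the first reaction join carbon to nitrogen and carbon to oxygen; those of the second reaction join carbon to hydrogen and oxygen to hydrogen. The first reaction rebuilds the chain of heavy atoms, and the second reaction keeps its chain whole. Each organic starting material carries a nitrogen group that stands apart from the changing bonds: the aminomethyl group in the first reaction, the methylamino group in the second.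

At 298.15 K a move of the standard state from 1 atm to 1 M takes 1.9 kcal/mol (RT ln 24.46) off both free-energy barriers: two molecules become one saddle point in each reaction. The low modes' treatment after Grimme moves the first reaction's barrier by -0.4 and the second's by -0.1 kcal/mol in the last step, apart from the standard state.

The second reaction's barrier is the higher by 3.3 kcal/mol in electronic energy and the lower by 1.4 kcal/mol in free energy (low modes after Grimme, 1 M): the two have changed places. Zero-point energy changes the first reaction's barrier less the second's by -0.2, the step to enthalpy by +0.9, the step to free energy by +4.3 and the last step by -0.3 kcal/mol; a plus raises the first reaction's barrier against the second's. Of the four steps the step to free energy moves the gap most; that step leads in 42 of every 100 pairs of this kind (a hydrogen at the changing bonds in one reaction alone; both from two molecules to one) chosen as this one is, computed alike, in which one step leads at all. From enthalpy to free energy (harmonic, 1 atm) the first reaction's barrier shifts by +13.6 and the second reaction's by +9.3 kcal/mol; 4.3 kcal/mol lies between the two steps, and the higher one is the first reaction's. Of the first reaction's step of +13.6 kcal/mol from enthalpy to free energy (harmonic, 1 atm), translation gives +10.6, rotation +4.5, the vibrations -1.5 kcal/mol. Of the second reaction's step of +9.3 kcal/mol from enthalpy to free energy (harmonic, 1 atm), translation gives +8.4, rotation +0.9, the vibrations 0.0 kcal/mol. The gap between the two steps comes from the motion of whole molecules (translation and rotation), 5.8 kcal/mol; 1.5 kcal/mol of it is taken back by the vibrations; in 82 of 100 pairs of this kind in which this step leads the larger of the two differences comes from the motion of whole molecules. In 67 of 100 pairs of this kind the zero-point step is the lower where a hydrogen is among the atoms whose bonds form or break; in this pair the two zero-point steps are about the same; here every pair of the kind is counted, whichever step leads, and only the two zero-point steps are compared.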